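You asked what the groups next to the metal do in this step, and we begin with them, on the drawing: `Cc1cc2c(cc1C(=O)N=C(N)N)S(=O)(=O)C(C)(C)[C:7]2=[O:5].[IrH+:1]<-1<-2<-3<-4<-5(<-[cH]6[cH-]1[cH]2[cH]3[cH]46)[O:3]CC[NH:6]5C>>Cc1cc2c(cc1C(=O)N=C(N)N)S(=O)(=O)C(C)(C)[C@H:7]2[OH:5].[Ir+:1]<-1<-2<-3<-45([N:6](C)CC[O:3]5)<-[cH]5[cH-]1[cH]2[cH]3[cH]45`

At the start Ir1 holds cyclopentadienyl and an amino alkoxide. The alkoxide oxygen O3 and the amine nitrogen N6 both sit on Ir1, and a chain of carbons links them, forming a ring with the metal. N6 also carries a methyl group and H6, while Ir1 carries H1, the hydride. Arrows in the drawing mark ligand atoms that lend electrons to the metal, and arrows from neighbouring carbons stand for one side-on hold. The charges drawn on the metal and on its ring cancel, and the complex is neutral. The origin of both geometries and energies is a neural network potential named OrbMol v2.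

Now the partner. It is a ketone: C7 holds O5 and sits in a ring that also contains a sulfone sulfur and a carbon with paired methyl groups. That ring is fused to a benzene ring bearing a methyl group and an acyl guanidine chain. In kind, the step is a transfer of two hydrogens, one from iridium and one from nitrogen, to a carbonyl group. By the drawing, C7-H1 and O5-H6 form while Ir1-H1 and N6-H6 break. On the product side, C7 is a stereocentre bearing the former H1 and O5, and the iridium complex holds its ring ligand, O3 and N6.

The drawing leaves some questions open. Do the partners drift apart at either end of the step? At the start and at the end the two molecules form a single complex. Which way round do they meet? The aromatic ring on C7 points away from the ring ligand of Ir1, and the opposite arrangement was not computed. Do H1 and H6 travel in step? The hydride still bridges metal and carbon at the transition state, nearer to carbon, while the proton is on the move.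

Now follow the atoms, beginning with H1. In the reactant form Ir1-H1 is 1.59 Å, at the transition state 1.93 Å. At the saddle point C7-H1 is 1.22 Å, in the product form 1.10 Å. Then comes H6. N6-H6 is 1.02 Å in the reactant form and 1.16 Å in the transition state. In the product form O5-H6 stands at 0.97 Å. No length is given for O5-H6 in the transition structure, where the method is less sure. The angle N6-H6-O5 measures 168° in the transition structure. What happens to the carbonyl group as these hydrogens arrive? O5-C7 moves from 1.21 Å through 1.32 Å in the transition structure to 1.41 Å. And does the metal keep hold of its chelating atoms? At the transition state Ir1-N6 measures 2.08 Å; it is 2.13 Å in the reactant form and 1.92 Å in the product form. At the saddle point Ir1-O3 measures 2.00 Å; it is 2.07 Å in the reactant form and 1.97 Å in the product form.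

That leaves the energies. OrbMol v2 imitates ωB97M-V/def2-TZVPD; a small network trained at that level on like steps corrected its electronic energies. Zero-point energy is not part of the electronic energies, and a hydrogen moves in this step. The measure is gas-phase electronic energy, from the starting form. The path from reactant to product crosses a saddle point 23.3 kcal/mol above the start. Only one starting conformer and arrangement of the partners was followed. Counted from the start, the final form is 5.0 kcal/mol higher.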